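Reacting atoms straight from the drawing, with the step as drawn: `CCO/[CH:6]=[CH:1]\[CH2:4][N:2]=[N+:8]=[N-:9]>>CCO[C@@H:6]([CH:1]=[CH2:4])[N:9]=[N+:8]=[N-:2]`. On the left, C6 carries the ethoxy group through its oxygen and is double-bonded to C1. C1 is joined to the methylene carbon C4, and C4 holds the azide through N2. The chain runs N2, N8, N9, with the positive formal charge on N8 and the negative one on N9. On the right, C6 carries both the ethoxy group and the azide, now attached through N9, and C4 is a methylene end double-bonded to C1. The negative formal charge now sits on N2. So the azide has moved from one end of the three-carbon unit C4, C1, C6 to the other, and it is joined through its other terminal nitrogen.

Bond by bond: N9-C6 forms and N2-C4 breaks. C1-C6 drops to a single bond, and C4-C1 rises to a double bond.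

The step drawn here, read from left to right, is a [3,3]-sigmatropic shift of an allylic azide (Winstein rearrangement).

Two things stay open for these notes: where the transition state lies, and whether the two drawn bonds change together or one after the other.

Conventions for everything below: the level is B3LYP-D3(BJ)/def2-SVP in the gas phase and the energies are given in electronic energy, unless something else is named; a barrier is counted from the minimum at the reactant end of the path. By bond order is meant the Wiberg bond order in the IAO basis, by charge the IAO charge.

The pairs to watch are N9 with C6 and N2 with C4. 23% into the stretch of the path in which the bonds change, the electronic energy at B3LYP-D3(BJ)/def2-SVP in the gas phase stands at 17.6 kcal/mol above the minimum at the reactant end of the path; N9-C6 is 2.52 Å long (bond order 0.10), N2-C4 is 1.88 Å long (0.58).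

With the same two pairs in view, where does the transition state lie? The transition state lies at 48% of the stretch of the path in which the bonds change. Shifting the azide from C4 to C6 faces a barrier in electronic energy above the minimum at the reactant end of the path at B3LYP-D3(BJ)/def2-SVP in the gas phase that comes to 21.7 kcal/mol. Beside it stands a barrier in electronic energy above the minimum at the reactant end of the path at ωB97M-V/def2-TZVP//B3LYP-D3(BJ)/def2-SVP in the gas phase that comes to 24.8 kcal/mol.

How far have the changes at C6 and C4 come by then? Judged by how far the bond changes have come at the transition state, 48% on average (under 40% early, over 60% late), the transition state is central; the per cent of the stretch says where it lies on the way, which is another measure. The path has a single stage.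

Do N9-C6 and N2-C4 change together or one after the other? Along the path N9-C6 lags behind N2-C4. Taking each bond on its own, N2-C4 is half changed at 32% of the stretch of the path in which the bonds change, and N9-C6 is half changed at 69% of that stretch.

Back to N9-C6 and N2-C4, now on the other side of the transition state. 51% into the stretch of the path in which the bonds change, the electronic energy at B3LYP-D3(BJ)/def2-SVP in the gas phase stands at 21.6 kcal/mol above the minimum at the reactant end of the path; N9-C6 is 2.23 Å long (bond order 0.27), N2-C4 is 2.29 Å long (0.25).

At 51% of that stretch the path is not yet at its end: the energy there lies 19.8 kcal/mol above the minimum at the product end of the path. The calculation gives a reaction energy in electronic energy between the minima at the two ends of the path at B3LYP-D3(BJ)/def2-SVP in the gas phase that comes to 1.8 kcal/mol.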